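`O=c1o[cH:8][cH:7][cH:9][cH:3]1.CC(C)/[CH:1]=[CH:5]/C>>CC(C)[C@@H:1]1[C@H:3]2C(=O)O[C@H:8]([CH:7]=[CH:9]2)[C@H:5]1C`

`O=c1o[cH:8][cH:7][cH:9][cH:3]1.C/[CH:1]=[CH:5]/C>>C[C@@H:1]1[C@H:3]2C(=O)O[C@H:8]([CH:7]=[CH:9]2)[C@H:5]1C`

As drawn, from left to right, either reaction is a Diels-Alder reaction of a 2-pyrone with an alkene.

Both reactions start from the same pyrone, a six-membered ring of the ring oxygen, the carbonyl carbon and the four carbons C3, C9, C7 and C8; the ring oxygen is bonded to C8 and to the carbonyl carbon, and the carbonyl carbon to C3. Both partners are trans alkenes with the double bond C1-C5, and C5 carries a methyl group in each. In both reactions two bonds form, C3-C1 and C8-C5, so the ring carbons C3 and C8 are joined to the alkene carbons. No bond breaks as drawn. C1-C5, C3-C9 and C7-C8 each drop to a single bond, and C9-C7 rises to a double bond. The one change lies on C1, an atom that gains a bond: the isopropyl member carries an isopropyl group there, the methyl member a methyl group. The products are bridged bicyclic lactones: C3 and C8 are the bridgeheads, linked by three two-atom bridges, namely C1-C5, C9-C7 and the ester unit of carbonyl carbon and ring oxygen. The product of the isopropyl member has an isopropyl group on C1 and a methyl group on C5; that of the methyl member has a methyl group on each.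

The zero of both barriers is the separated molecules; all barriers here are electronic energies in the gas phase; no lower barrier is named where the two lie within 1.0 kcal/mol; no structure is optimised anew for either level: the geometries are those of B3LYP-D3(BJ)/def2-SVP.

At B3LYP/def2-SVP the calculation gives 31.1 kcal/mol for the isopropyl member and 29.0 kcal/mol for the methyl member; between the two lies a gap of 2.1 kcal/mol, the methyl member being the lower.

The isopropyl member comes to a barrier of 18.3 kcal/mol at B3LYP-D3(BJ)/def2-SVP, the methyl member to one of 17.9 kcal/mol; with 0.4 kcal/mol between the two, the barriers are too close to call.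

Going from B3LYP/def2-SVP to B3LYP-D3(BJ)/def2-SVP, the barrier of the isopropyl member moves by -12.8 kcal/mol, that of the methyl member by -11.1 kcal/mol; taken as the methyl member's barrier less the isopropyl member's, the gap is -2.1 kcal/mol at B3LYP/def2-SVP and -0.4 kcal/mol at B3LYP-D3(BJ)/def2-SVP, a move of 1.7 kcal/mol.

Taking the counted pairs of the class together, 178 pairs of 125 reactions, barriers move by 11.0 kcal/mol in the median, gaps by 0.8 kcal/mol, each taken without its sign; in eight of ten pairs the gap moves by 1.4 kcal/mol at most; 122 of the pairs have a gap that is called at B3LYP/def2-SVP: at B3LYP-D3(BJ)/def2-SVP the order is kept in 107 of these, turned round in 1 and too close to call in 14; this pair is one of those counted.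

When a further pair of the class is taken up, the gap at B3LYP/def2-SVP carries over to B3LYP-D3(BJ)/def2-SVP as it is, within 1.4 kcal/mol in eight cases of ten; a single barrier is another matter: its median move, 11.0 kcal/mol, is at least twice the gap's, 0.8 kcal/mol; these numbers are on the change of level alone, not on how true either level is.

This pair's own move of the gap, 1.7 kcal/mol, lies beyond the 1.4 kcal/mol that covers eight cases of ten; the order of the two is called at B3LYP/def2-SVP and too close to call at B3LYP-D3(BJ)/def2-SVP.

How often such an estimate holds was counted on some computed cases of the class; for further cases it may hold less often.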